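`CC(O)([C:6](O)=[O:2])[CH2:8][NH2:4]`

The atoms that react form a ring of six at the transition state: H4, N4, C8, H8, C6 and O2. In the reactant `CC(O)([C:6](O)=[O:2])[CH2:8][NH2:4]` the ring is open at two places. N4 carries H4 and is bonded to C8, C8 carries H8, and the quaternary carbon that bears the methyl and hydroxyl groups links C8 to the carboxyl carbon C6, whose carbonyl oxygen is O2. That linking carbon stands outside the ring of reacting atoms. In the product `[H]/[N:4]=[CH:8]/C(C)(O)[CH:6](O)[OH:2]` both hydrogens have changed their partners. The former H8 now sits on C6, and the former H4 now sits on O2. Read as a list of bonds, C8-H8 breaks and C6-H8 forms, while N4-H4 breaks and O2-H4 forms. Between the two transfers, C8-N4 rises to a double bond, and C6-O2 drops to a single bond. The amine end has become an imine, and the carboxyl carbon now bears two hydroxyl groups and a hydrogen.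

Two hydrogens thus travel in one ring, one from carbon to carbon, the other from nitrogen to oxygen. Three questions are open. Do the two transfers go side by side, or one after the other? Where on the path does the transition state lie? How high is the barrier?

Two conventions come in front of any number. For the bonds, bond orders are Wiberg bond orders in the IAO basis. For the energies, what follows is electronic energy at B3LYP-D3(BJ)/def2-SVP in the gas phase wherever nothing else is named, with each barrier counted from the minimum at the reactant end of the path.

The place to look on the way up is H8, which has C8 on one side and C6 on the other, and then H4 between N4 and O2. In the calculation, at 21% of the stretch of the path in which the bonds change the electronic energy at B3LYP-D3(BJ)/def2-SVP in the gas phase is 52.4 kcal/mol above the minimum at the reactant end of the path, with C6-H8 at 1.73 Å (bond order 0.14), O2-H4 at 1.71 Å (0.09), C8-H8 at 1.42 Å (0.69), N4-H4 at 1.03 Å (0.81).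

The next thing to ask is where the top of the profile stands within the stretch. The optimised saddle point settles this: the transition state comes at 49% of the stretch of the path in which the bonds change. Measured on the bonds themselves, judged by how far the bond changes have come, the transition state is central. At this top the path has a barrier in electronic energy above the minimum at the reactant end of the path at B3LYP-D3(BJ)/def2-SVP in the gas phase that comes to 71.7 kcal/mol. A single-point energy on the same geometry yields a barrier in electronic energy above the minimum at the reactant end of the path at ωB97M-V/def2-TZVP//B3LYP-D3(BJ)/def2-SVP in the gas phase that comes to 74.8 kcal/mol.

Now the sequence of the two transfers can be taken up. For the hydrogen on carbon set against the hydrogen on nitrogen, along the path C8-H8 changes before N4-H4. On the side of the new bonds, along the path C6-H8 changes before O2-H4. For the two bonds of H4, along the path N4-H4 and O2-H4 change together. As to the form of the profile, the path runs in one stage.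

What remains is the product end of the stretch. There the atoms to watch are again H4, with its distances to N4 and to O2, and H8, with its distances to C6 and to C8. According to the computed path, at 97% of the stretch of the path in which the bonds change the electronic energy at B3LYP-D3(BJ)/def2-SVP in the gas phase is 42.1 kcal/mol above the minimum at the reactant end of the path, with C6-H8 at 1.13 Å (bond order 0.89), O2-H4 at 1.00 Å (0.70), C8-H8 at 2.12 Å (0.01), N4-H4 at 1.62 Å (0.17).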